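This discussion concerns one step of one molecule, and it begins at the reactant end of the path, where the structure is the one drawn on the left. The step as drawn is `CC(C)O/[C:5](=[CH:8]/[CH-:10][N+:4]#[C:1]C)[CH3:9]>>CC(C)O[C:5](/[CH:8]=[CH:10]\[N:4]=[CH:1]\C)=[CH2:9]`. As drawn, from left to right, this step is a [1,6] shift of hydrogen from a methyl group, cis to the dipole on the far carbon of the vinyl group, to the nitrile carbon of a C-vinyl nitrile ylide, giving a 2-azatriene.

On the left, C5 carries three groups: the isopropoxy oxygen, the methyl carbon C9 and, through a double bond, C8. C8 is joined to C10, which bears the formal negative charge. C10 is joined to N4, which bears the formal positive charge, and N4 is triply bonded to C1, which carries a methyl group of its own. H9 is one of the three hydrogens on C9, and the chain from C9 to C1 runs through C5, C8, C10 and N4.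

On the right, the former H9 sits on C1, and neither N4 nor C10 bears a formal charge. H9-C9 breaks and H9-C1 forms. C5-C8 drops to a single bond, C9-C5 rises to a double bond, and C8-C10 rises to a double bond. The triple bond between carbon and nitrogen is a double bond in the product, and the isopropoxy group is drawn alike on both sides. Of all the atoms in the chain, H9 alone changes its partner.

What the drawing leaves open is the energy along this path, and the state of the bonds to H9 on the way. The energies need a convention: unless something else is named, barriers are counted from the minimum at the reactant end of the path and given in electronic energy, in the gas phase, at B3LYP-D3(BJ)/def2-SVP. The bond data need one as well: the bond orders are of Wiberg's kind, in the IAO basis and the charges are IAO charges.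

The atoms to watch along the path are H9, C9 and C1. 4% into the stretch of the path in which the bonds change, the electronic energy at B3LYP-D3(BJ)/def2-SVP in the gas phase stands at 3.8 kcal/mol above the minimum at the reactant end of the path; H9-C1 is 2.13 Å long (bond order 0.05), H9-C9 is 1.11 Å long (0.89).

Where does the transition state lie? The transition state lies at 65% of the stretch of the path in which the bonds change.

How high is that transition state? The climb comes out as an 11.0 kcal/mol barrier in electronic energy above the minimum at the reactant end of the path at B3LYP-D3(BJ)/def2-SVP in the gas phase. Beside it stands a 14.1 kcal/mol barrier in electronic energy above the minimum at the reactant end of the path at ωB97M-V/def2-TZVP//B3LYP-D3(BJ)/def2-SVP in the gas phase.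

How far have the forming and breaking bonds come at the transition state? Early or late is judged here by the bond orders: on average the two forming and breaking bonds have come 44% of their way at the transition state (early under 40%, late over 60%), which makes it central; the place on the way, in per cent of the stretch, is a second measure. The path has a single stage.

Once more the atoms to read are H9, C9 and C1, now past the transition state. 96% into the stretch of the path in which the bonds change, the electronic energy at B3LYP-D3(BJ)/def2-SVP in the gas phase stands at 3.5 kcal/mol below the minimum at the reactant end of the path; H9-C1 is 1.10 Å long (bond order 0.86), H9-C9 is 1.97 Å long (0.05). The point at 96% of that stretch is not the path's end: its energy stands 14.1 kcal/mol above the minimum at the product end of the path. The calculation gives a -17.6 kcal/mol reaction energy in electronic energy between the minima at the two ends of the path at B3LYP-D3(BJ)/def2-SVP in the gas phase.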